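`N#Cc1cccc(-c2cc[c:4](-[c:6]3[n:7][o:2][c:5](=O)[o:8]3)cn2)c1`

Which bonds change between which labelled atoms in the reaction below, and how high is its barrier?

A pyridine carbon, C4, bears the dioxazolone ring through C6, and the pyridine carbon para to C4 bears a phenyl ring with a cyano group: `N#Cc1cccc(-c2cc[c:4](-[c:6]3[n:7][o:2][c:5](=O)[o:8]3)cn2)c1>>N#Cc1cccc(-c2cc[c:4]([N:7]=[C:6]=[O:8])cn2)c1.O=[C:5]=[O:2]`. As drawn, from left to right, this step is a loss of carbon dioxide from a dioxazolone to an isocyanate (the Lossen type).

The reactant holds three rings in a chain: the phenyl ring, the pyridine and the dioxazolone. The cyano group stands meta to the bond that joins the phenyl ring to the pyridine. That bond ends on the pyridine carbon next to the ring nitrogen. Both ring neighbours of C4 are unlabelled carbons that bear hydrogen, and one of them is bonded to the ring nitrogen.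

The dioxazolone is a five-membered ring of one nitrogen, two oxygens and two carbons. Its atoms run C6, N7, O2, C5, O8 and back to C6. C6 bears C4, N7 and O8. N7 is bonded to C6 and O2. C5 stands between the two ring oxygens and carries an unlabelled carbonyl oxygen.

Three bonds break: C4-C6, N7-O2 and C5-O8. One bond forms: C4-N7. C6-O8 rises to a double bond, and O2-C5 rises to a double bond. The new isocyanate group stands on C4 through N7, with C6 between N7 and O8. The other product is carbon dioxide, in which C5 bears O2 and the unlabelled oxygen.

Barriers from the reactant at its lowest located minimum, in electronic energy, in the gas phase, on geometries optimised at B3LYP-D3(BJ)/def2-SVP. This step's barrier reads 42.0 kcal/mol at B3LYP-D3(BJ)/def2-SVP and 44.5 kcal/mol at ωB97M-V/def2-TZVP, a move by +2.5 kcal/mol. The 132 steps of its class computed alike show +3.4 kcal/mol in the median for that change, eight of ten between +2.7 kcal/mol and +4.7 kcal/mol: this step lies under the lower end of that span. For a next step of this class computed alike: add the class's median to the barrier at B3LYP-D3(BJ)/def2-SVP and allow for 1.3 kcal/mol: so near the sum came to the barrier at ωB97M-V/def2-TZVP in eight of ten or more of these steps. Tried on this step: 45.4 kcal/mol expected, 44.5 kcal/mol found at ωB97M-V/def2-TZVP: off by 0.9 kcal/mol, inside the allowance.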